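Read from the left of `CC[S:2]C.Fc1ccc([C:8](=[O:1])[O:4][OH:5])cc1>>CC[S@:2](C)=[O:5].Fc1ccc([C:8]([OH:1])=[O:4])cc1`, ethyl and methyl groups sit on the sulfur S2, and a para-fluorophenyl ring sits on the carbonyl carbon C8. As drawn, from left to right, this step is an oxidation of a sulfide or thiophene at sulfur by a peracid.

In the sulfide, S2 is bonded to two carbons, the methylene carbon of the ethyl group and the methyl carbon, and to nothing else. No atom in either reactant carries a formal charge as drawn. In the peracid, C8 bears the doubly bonded O1 and the singly bonded O4, in addition to its ring carbon. O4 is bonded to O5, and O5 bears H5. O4 and O5 are the two peroxide oxygens, and the bond between them is the only oxygen-oxygen bond in either reactant. The fluorine stands para to the ring carbon that bears C8, and it is bonded to no reacting atom.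

Two bonds form and two break. O5 passes from the peracid to the sulfide: the O5-O4 bond breaks and the S2-O5 bond forms. H5 leaves O5 as well: the O5-H5 bond breaks and the H5-O1 bond forms. At the carbonyl carbon, the O4-C8 bond rises to a double bond and the C8-O1 bond drops to a single bond. The ring, the fluorine, and the ethyl and methyl groups take part in none of these changes. New in the products are the oxygen on sulfur, with S2 drawn in one defined configuration, and the carboxylic acid group at C8, whose doubly bonded oxygen is now O4 and whose hydroxyl oxygen is O1.

Electronic energies in the gas phase, barriers from the separated molecules; both levels on geometries from B3LYP-D3(BJ)/def2-SVP. The barrier of this step: 16.6 kcal/mol at M06-2X/def2-TZVP; 13.5 kcal/mol at ωB97M-V/def2-TZVP; the move, -3.1 kcal/mol. Among the 68 steps of its class computed alike the median move is -3.1 kcal/mol; between -3.6 kcal/mol and -2.9 kcal/mol lie eight of ten: this step lies inside that span. Add the class's median to a barrier at M06-2X/def2-TZVP: in eight of ten or more of these steps the sum lay within 0.5 kcal/mol of the barrier at ωB97M-V/def2-TZVP; on a next step of the class allow for as much. For this step the sum is 13.5 kcal/mol and the barrier at ωB97M-V/def2-TZVP 13.5 kcal/mol: 0.0 kcal/mol apart, within the allowance; with nothing added the two barriers lie 3.1 kcal/mol apart; this step is one of the 68 steps counted.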